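`CO[B:1](OC)[CH2:6]/[CH:7]=[CH:9]/c1ccc(Cl)cc1`

Look at the boron atom, class. B1 carries two methoxy groups and is bonded to C6, a methylene end. Next to C6 stands C7, joined by a double bond to C9, and C9 bears a para-chlorophenyl ring. Write the reaction out: `CO[B:1](OC)[CH2:6]/[CH:7]=[CH:9]/c1ccc(Cl)cc1>>CO[B:1](OC)[C@@H:9](c1ccc(Cl)cc1)[CH:7]=[CH2:6]`. The step drawn here, read from left to right, is a 1,3-borotropic shift of an allylboron compound. Read the drawing: B1-C9 forms and B1-C6 breaks, while C7-C9 drops to a single bond and C6-C7 rises to a double bond.

What would you expect from the structures alone? The forecaster pictured B1 bridging C6 and C9 in one cyclic motion. It expected one transition state with no intermediate, so the path should run in a single stage. The loss of B1-C6 and the making of B1-C9 should run together. The forecaster reasoned that oxygen lone pairs on the methoxy groups would feed the empty boron orbital. That should weaken the contact between boron and the allyl pi system, and the barrier should stand above that of an alkylborane. The forecaster argued that the reactant would keep conjugation between the ring and the C7-C9 double bond. The product should then lie above the reactant, and the transition state should resemble it and come late.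

Now you follow the path itself. For the energies, barriers are counted from the minimum at the reactant end of the path; unless something else is named they are given in electronic energy, in the gas phase, at B3LYP-D3(BJ)/def2-SVP. For the bonds, by bond order is meant the Wiberg bond order in the IAO basis. Keep your eye on B1-C9 and B1-C6: 25% into the stretch of the path in which the bonds change, the electronic energy at B3LYP-D3(BJ)/def2-SVP in the gas phase stands at 31.9 kcal/mol above the minimum at the reactant end of the path; B1-C9 is 2.21 Å long (bond order 0.19), B1-C6 is 1.69 Å long (0.75).

Where does the transition state lie? The transition state comes at 49% of the stretch of the path in which the bonds change. On its place along the path, the blind forecast that the transition state would be late does not hold: judged by how far the bond changes have come, the transition state is central.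

How high does the path reach? The calculation gives a barrier in electronic energy above the minimum at the reactant end of the path at B3LYP-D3(BJ)/def2-SVP in the gas phase that comes to 42.8 kcal/mol. Beside it stands a barrier in electronic energy above the minimum at the reactant end of the path at ωB97M-V/def2-TZVP//B3LYP-D3(BJ)/def2-SVP in the gas phase that comes to 41.5 kcal/mol. The blind forecast of 32.0 kcal/mol for the barrier in electronic energy above the minimum at the reactant end of the path at B3LYP-D3(BJ)/def2-SVP in the gas phase was 10.8 kcal/mol too low.

How far has each of the two boron bonds come at the top? At the transition state, B1-C6 and B1-C9 are about equally far along. Taken bond by bond, B1-C9 is half changed at 49% of the stretch of the path in which the bonds change, and B1-C6 is half changed at 46% of that stretch. The blind forecast that the two bonds would change together along the path is left without a verdict here. For the shape of the path, the forecast that the path would run in one stage holds: the path has a single stage.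

Now you return to B1-C9 and B1-C6 once more: 100% into the stretch of the path in which the bonds change, the electronic energy at B3LYP-D3(BJ)/def2-SVP in the gas phase stands at 22.6 kcal/mol above the minimum at the reactant end of the path; B1-C9 is 1.60 Å long (bond order 0.86), B1-C6 is 2.56 Å long (0.08). At 100% of that stretch the path is not yet at its end: the energy there lies 15.8 kcal/mol above the minimum at the product end of the path. The step has a reaction energy of 6.8 kcal/mol in electronic energy between the minima at the two ends of the path at B3LYP-D3(BJ)/def2-SVP in the gas phase.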